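The step is drawn as `C=[C:3](N)/[N:8]=[C:9](/N)[N:4](C)C>>C=[C:3](N)[N:4](C)C.N[C:9]#[N:8]`, with a methylene end and an amino group on C3, and on C9 an amino group and the dimethylamino group whose nitrogen is N4. The steps classed with this one are steps that start from one molecule, taken from a public data set and computed anew; they share one pattern of bonds with it: a carbon-nitrogen bond forms, two carbon-nitrogen bonds break and a carbon-nitrogen double bond becomes a triple bond. Of a structure only the changing bonds, and which of them have an atom in common, decide on membership; 9 non-hydrogen atoms is the largest member's size.

What is the reactant? `C=[C:3](N)/[N:8]=[C:9](/N)[N:4](C)C` is one open-chain molecule, a guanidine with three nitrogens on C9. N8 links the two carbons, by a single bond to C3 and a double bond to C9. C3 is also the inner carbon of a carbon-carbon double bond. N4 bears two methyl groups, and of the two reacting carbons it is bonded to C9 alone.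

Which bonds change? N4-C3 forms. C3-N8 breaks, and N4-C9 breaks. C9-N8 rises to a triple bond. At the saddle point the reacting atoms C3, N8, C9 and N4 form a ring of four atoms.

What is new in the products? The one molecule has become two. `C=[C:3](N)[N:4](C)C` is an alkene in which C3 now bears the dimethylamino group through N4, where N8 stood. `[N:8]#[C:9]N` is cyanamide, in which N8 is the end of a triple bond to C9 and bears nothing else.

Counted from the minimum at the reactant end of the path: electronic energies, gas phase, geometries from B3LYP-D3(BJ)/def2-SVP throughout.

This step's barrier reads 75.4 kcal/mol at M06-2X/def2-TZVP and 74.4 kcal/mol at ωB97M-V/def2-TZVP, a move by -1.0 kcal/mol. The class's own record, 36 steps computed alike: a median move of -1.3 kcal/mol, eight of ten from -2.0 kcal/mol to -0.4 kcal/mol: this step lies inside that span. Take the barrier at M06-2X/def2-TZVP of a next step computed alike and add the median of its class; the barrier at ωB97M-V/def2-TZVP should lie within 0.9 kcal/mol of that: the sum lay that near in eight of ten or more of the steps counted. This step itself: 75.4 kcal/mol at M06-2X/def2-TZVP against 74.4 kcal/mol at ωB97M-V/def2-TZVP, 1.0 kcal/mol apart; with the median added 74.1 kcal/mol, 0.3 kcal/mol apart: within the allowance. This step is one of the 36 steps counted.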